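`C[C@]1(S(C)(=O)=O)C[C@H:9]2[CH:4]=[N:2][C@:1]1(C)[N:8]=[N:7]2`

What has to happen to the bonds in this step, and how high is its barrier?

Two bonds have to break, C1-N8 and N7-C9, and nothing has to be made between atoms that start apart: `C[C@]1(S(C)(=O)=O)C[C@H:9]2[CH:4]=[N:2][C@:1]1(C)[N:8]=[N:7]2>>C[C@]1(S(C)(=O)=O)C[CH:9]=[CH:4][N:2]=[C:1]1C.[N:7]#[N:8]`. The step drawn here, read from left to right, is a retro-Diels-Alder loss of dinitrogen from the bicyclic adduct of an azine and an alkene.

Let us read the reactant slowly. A six-membered ring runs through C1, N2, C4, C9, a methylene carbon and a quaternary carbon. N7 and N8, joined by a double bond, span this ring as a two-atom bridge from C9 to C1. C1 is a bridgehead with a methyl group and no hydrogen, and it is bonded to the quaternary carbon, which carries a methyl group and a methylsulfonyl group. C9, the other bridgehead, bears one hydrogen and is bonded to the methylene carbon. C4 bears one hydrogen and is double-bonded to N2.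

In the products, N7 and N8 are free dinitrogen, joined by a triple bond. The remaining six-membered ring has new double bonds at C1-N2 and C9-C4, and C4-N2 drops to a single bond.

Electronic energies in the gas phase, barriers from the reactant at its lowest located minimum; both levels on geometries from B3LYP-D3(BJ)/def2-SVP. The barrier of this step: 4.8 kcal/mol at B3LYP/def2-SVP; 5.1 kcal/mol at B3LYP-D3(BJ)/def2-SVP; the move, +0.3 kcal/mol. The class's own record, 376 steps computed alike: a median move of +0.3 kcal/mol, eight of ten from +0.1 kcal/mol to +0.6 kcal/mol: this step lies inside that span. A small median move, +0.3 kcal/mol: the allowance is what to mind; the barrier at B3LYP-D3(BJ)/def2-SVP of a next step computed alike is estimated by its barrier at B3LYP/def2-SVP with the class's median added, give or take 0.3 kcal/mol: it held in eight of ten or more of these steps. Taken as it is, this step's barrier at B3LYP/def2-SVP misses the one at B3LYP-D3(BJ)/def2-SVP by 0.3 kcal/mol; the class's median added gives a sum of 5.1 kcal/mol, 0.0 kcal/mol away: within the allowance. The 376 steps counted include this step.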